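`[H]/N=[C:1]1\[O:6]C[CH:5]=[C:2]1N`

Notes to self on the ring contraction. Start with the ring of atoms in which the bonds change: C1, C2, C5 and O6, four atoms at the transition state. The whole reaction, with labels, is `[H]/N=[C:1]1\[O:6]C[CH:5]=[C:2]1N>>N=[C:1]=[C:2](N)[CH:5]1C[O:6]1`.

Reading the reactant `[H]/N=[C:1]1\[O:6]C[CH:5]=[C:2]1N`: it is a five-membered ring. O6 is bonded to C1, the carbon that carries the exocyclic imine nitrogen. C1 is bonded to C2, which bears the amino group. C2 is double-bonded to C5, and an unlabelled methylene group links C5 back to O6. In the product `N=[C:1]=[C:2](N)[CH:5]1C[O:6]1` the oxygen sits in a three-membered ring with C5 and that same methylene carbon, and C1 is now part of a cumulated chain from nitrogen through C1 to C2.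

So the bookkeeping goes like this. C1-O6 breaks. C5-O6 forms. C2-C5 drops to a single bond. C1-C2 rises to a double bond. O6 keeps its methylene neighbour throughout, so in effect the oxygen hops from one end of the three-carbon unit to the other.

Questions to carry along the path. How high is the top? Where in the stretch of bond change does the transition state lie? How far has each of the two bonds to oxygen come there? Does the path have one stage or several?

Conventions, so I do not have to look them up again: unless something else is named, an energy here is an electronic energy at B3LYP-D3(BJ)/def2-SVP in the gas phase, and a barrier is counted from the minimum at the reactant end of the path. Also, the bond orders are of Wiberg's kind, in the IAO basis and the charges are IAO charges.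

Now walk from the reactant end. At the first stop the things to look at are the distance from O6 to the imine carbon and the gap from O6 across to C5: 25% into the stretch of the path in which the bonds change, the electronic energy at B3LYP-D3(BJ)/def2-SVP in the gas phase stands at 56.4 kcal/mol above the minimum at the reactant end of the path; C5-O6 is 2.24 Å long (bond order 0.03), C1-O6 is 1.85 Å long (0.70).

Next question is where the top is. The transition state lies at 60% of the stretch of the path in which the bonds change. For the position as a whole, judged by how far the bond changes have come, the transition state is central. For the two bonds to oxygen at that point, at the transition state, C5-O6 is less advanced than C1-O6. The halfway marks are worth keeping beside this: C1-O6 is half changed at 42% of the stretch of the path in which the bonds change, and C5-O6 is half changed at 65% of that stretch.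

On the other side of the top, look at the same two distances again, now with an eye on the closing three-membered ring: 74% into the stretch of the path in which the bonds change, the electronic energy at B3LYP-D3(BJ)/def2-SVP in the gas phase stands at 88.1 kcal/mol above the minimum at the reactant end of the path; C5-O6 is 1.87 Å long (bond order 0.63), C1-O6 is 2.35 Å long (0.13).

On the number of stages, the path has a single stage.

Finally the height itself. Along this path the calculation finds a barrier of 94.0 kcal/mol in electronic energy above the minimum at the reactant end of the path at B3LYP-D3(BJ)/def2-SVP in the gas phase. The single-point check on the same geometries comes out as a barrier of 96.6 kcal/mol in electronic energy above the minimum at the reactant end of the path at ωB97M-V/def2-TZVP//B3LYP-D3(BJ)/def2-SVP in the gas phase.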